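The question: for `C[C:5]1=[C:3](c2ccc(C#N)cc2)[C@H:4]2CC[C@@H:6]1[C:2]2=[O:9]>>C[C:5]1=[CH:6]CC[CH:4]=[C:3]1c1ccc(C#N)cc1.[C-:2]#[O+:9]`, how high is the barrier, how long are the two breaking bonds at the transition state, and where along the path does that transition state stand?

The forecaster could see the drawn structures and the bonds that change, yet it could see no number of the calculation. In the drawing, C2 carries O9 and bridges C4 and C6. C3 bears the aryl ring with its cyano group, and C5 bears the methyl group. C3 and C5 are doubly bonded, C4 is joined to C3, C6 is joined to C5, and a two-carbon chain links C4 and C6. C4-C2 and C6-C2 break, C4-C3 and C5-C6 rise to double bonds, C2-O9 rises to a triple bond, and C3-C5 drops to a single bond; the product ring has six members. As drawn, from left to right, this step is a cheletropic loss of carbon monoxide from a cyclic ketone to a diene.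

The forecaster reasoned that both bonds to C2 should break in a single concerted event. It argued that the stability of carbon monoxide should help the loss. The aryl ring would end up conjugated with the diene, and that should pull the barrier down further. The forecaster inferred its figure for the barrier from these points. The forecaster argued that the two bonds should stretch unequally. It reasoned that a longer C6-C2 would build allyl character across C6, C5 and C3 and would put the aryl group at a terminus of that fragment. A longer C4-C2 would put the aryl group at the central position, and it should help less there. C6-C2 was therefore expected to be the longer of the two, with both past a normal single bond and short of separation. The forecaster judged the transition state to be central. It reasoned that the carbonyl fragment would have only started to pull away while the two bonds would already be much stretched.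

Now the calculation. Barriers are counted from the reactant at its lowest located minimum; unless something else is named they are given in electronic energy, in the gas phase, at ωB97M-V/def2-TZVP//B3LYP-D3(BJ)/def2-SVP. Between the two sides of the reaction stands a 9.8 kcal/mol reaction energy in electronic energy between the separate, relaxed molecules of the two sides at ωB97M-V/def2-TZVP//B3LYP-D3(BJ)/def2-SVP in the gas phase. Next comes the climb itself. On the geometries optimised at B3LYP-D3(BJ)/def2-SVP, the saddle point's and those of the minima on both sides, the barrier in electronic energy above the reactant at its lowest located minimum in the gas phase comes to 36.2 kcal/mol at B3LYP-D3(BJ)/def2-SVP, 36.6 kcal/mol at M06-2X/def2-TZVP, 40.4 kcal/mol at PBE0-D3(BJ)/def2-TZVP, 41.2 kcal/mol at ωB97X-D/def2-TZVP and 39.1 kcal/mol at ωB97M-V/def2-TZVP. The blind forecast of 27.0 kcal/mol for the barrier in electronic energy above the reactant at its lowest located minimum at ωB97M-V/def2-TZVP//B3LYP-D3(BJ)/def2-SVP in the gas phase came out 12.1 kcal/mol too low. Among the continuum media, going from the gas phase to the SMD (solvation model based on density) continuum model of toluene at B3LYP-D3(BJ)/def2-SVP, in electronic energy, raises the barrier, counted from the reactant at its lowest located minimum, by 2.4 kcal/mol. The polar medium gives a second entry: going from the gas phase to the SMD (solvation model based on density) continuum model of acetonitrile at B3LYP-D3(BJ)/def2-SVP, in electronic energy, raises the barrier, counted from the reactant at its lowest located minimum, by 3.4 kcal/mol.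

The geometry comes next, starting from the bridge. The calculation has C4-C2 measuring 1.54 Å at the reactant end of the path and C4-C2 measuring 2.04 Å at the transition state. The forecast of 2.05 Å for C4-C2 came out 0.01 Å too long, which counts as a hit. The second bond to the bridge shows C6-C2 measuring 1.55 Å at the reactant end of the path and C6-C2 measuring 2.17 Å at the transition state. The forecast of 2.20 Å for C6-C2 came out 0.03 Å too long, which counts as a hit.

The saddle point has a single imaginary frequency of 494i cm-1. C4-C2 makes up 63% of the stretching of the two breaking bonds in the imaginary mode, and C6-C2 makes up 37% of the stretching of the two breaking bonds in the imaginary mode. How far have the bonds come? Bond orders are Wiberg bond orders in the IAO basis and charges are IAO charges, at B3LYP-D3(BJ)/def2-SVP. The optimised saddle point has a bond order of 0.43 for C4-C2 at the transition state and a bond order of 0.35 for C6-C2. Around the ring it has a bond order of 1.33 for C4-C3, a bond order of 1.40 for C5-C6 and a bond order of 1.32 for C3-C5, and the departing fragment has a bond order of 2.22 for C2-O9. On the bridging carbon, the computed values are a charge of 0.40 e on C2 at the reactant end of the path and a charge of 0.19 e on C2 at the transition state. C4-C2 stands at 54% of its change in bond order, and C6-C2 stands at 61% of its change in bond order. The two breaking bonds have made 57% of their change in bond order on average, with a synchronicity of 0.93 at the transition state. Along the path the bonds change in one stage. The blind forecast that the transition state would be central holds: the transition state is central.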